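`C1CC12[CH:1]=[CH:2][CH:6]=[CH:8]2.C[C:7](c1ccccc1)=[S:9]`

What does swapping the phenyl group on C7 of a thioketone for a cyclopropyl group do to its cycloaddition with this diene: how high is the barrier, and what differs at the transition state?

Let's begin with the drawings. The phenyl member is `C1CC12[CH:1]=[CH:2][CH:6]=[CH:8]2.C[C:7](c1ccccc1)=[S:9]>>C[C@@:7]1(c2ccccc2)[C@@H:1]2C3(CC3)[C@@H:8]([CH:6]=[CH:2]2)[S:9]1`, and the cyclopropyl member is `C1CC12[CH:1]=[CH:2][CH:6]=[CH:8]2.C[C:7](C1CC1)=[S:9]>>C[C@@:7]1(C2CC2)[C@@H:1]2C3(CC3)[C@@H:8]([CH:6]=[CH:2]2)[S:9]1`. The diene is the same in both: `C1CC12[CH:1]=[CH:2][CH:6]=[CH:8]2`, a five-membered ring with a cyclopropane joined at its one saturated carbon. C1 and C8 are the ends of the diene. C1-C7 forms between one end and the thiocarbonyl carbon, and C8-S9 forms between the other end and sulfur. Inside the diene, C1-C2 drops to a single bond, C6-C8 drops to a single bond, and C2-C6 rises to a double bond. C7-S9 drops to a single bond.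

Now look at where the change sits. The varied group stands directly on C7, an atom that gains a bond, and S9 is its neighbour. This raises three questions. What happens to the barrier? Does the change at C7 touch C1-C7 alone, or does it reach C8-S9 as well? And what charge do C7 and S9 carry?

Take the energy first. Energies are given in electronic energy at ωB97M-V/def2-TZVP//B3LYP-D3(BJ)/def2-SVP in the gas phase and a barrier is counted from the separated molecules, unless something else is named. In the calculation, from the cyclopropyl member to the phenyl member the barrier in electronic energy above the separated molecules at ωB97M-V/def2-TZVP//B3LYP-D3(BJ)/def2-SVP in the gas phase goes down by 2.7 kcal/mol, from 13.0 kcal/mol to 10.3 kcal/mol.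

Next come the two transition states. Charges are IAO charges and bond orders are Wiberg bond orders in the IAO basis, at B3LYP-D3(BJ)/def2-SVP. The group sits on C7. The bond to ask about next is C1-C7, and with it C8-S9 at the other end of the thiocarbonyl unit. How far has each come? The two members are about the same in the share of its change in bond order that C1-C7 has made, the share of its change in bond order that C8-S9 has made, the charge on C1 and the charge on C8, all at the transition state. Within the cyclopropyl member, the calculation finds that at the transition state of the cyclopropyl member, C1-C7 and C8-S9 are about equally far along. As for the position on the path, the transition state is central in both members.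

What about the atoms of the thiocarbonyl unit? On the carbon that bears the group, the phenyl member has C7 with a charge of -0.09 e at the transition state of the phenyl member, and the cyclopropyl member has C7 with a charge of -0.07 e at the transition state of the cyclopropyl member. Moving one atom along to sulfur, the charge on S9 at the transition state of the phenyl member, -0.09 e, is more positive than that at the transition state of the cyclopropyl member, -0.12 e.

Where does the step end? Both members close to the bicyclic product, and the reaction energy in electronic energy between the separate, relaxed molecules of the two sides at ωB97M-V/def2-TZVP//B3LYP-D3(BJ)/def2-SVP in the gas phase for the cyclopropyl member, -23.4 kcal/mol, and that for the phenyl member, -23.2 kcal/mol, are about the same.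

And with the method that produced the geometries? The barrier in electronic energy above the separated molecules at B3LYP-D3(BJ)/def2-SVP in the gas phase for the phenyl member, 5.4 kcal/mol, is lower than that for the cyclopropyl member, 7.6 kcal/mol.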